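In the reaction `C/[CH:5]=[CH:3]/[CH:6]=[CH2:9].Clc1cccc(C[CH:7]=[O:1])c1>>C[C@@H:5]1[CH:3]=[CH:6][CH2:9][O:1][C@H:7]1Cc1cccc(Cl)c1`, the four-carbon chain C5, C3, C6, C9 carries its substituents unevenly. C5 bears a methyl group and one hydrogen, whereas C9 is an unsubstituted methylene end; C3 and C6, the two inner carbons, bear hydrogen alone. On the other partner, C7 is an aldehyde carbon doubly bonded to O1, with one hydrogen and a methylene group that links it to a benzene ring; that ring holds a chlorine atom meta to the link. The step drawn here, read from left to right, is a hetero-Diels-Alder reaction of a diene with a heterodienophile. Two bonds form, C5-C7 and C9-O1. C7-O1 drops to a single bond, as do C5-C3 and C6-C9, while C3-C6 rises to a double bond. The product contains a ring of six atoms, C5, C3, C6, C9, O1 and C7, with the methyl group on C5 and the chlorophenylmethyl group on the neighbouring C7. O1 lies between C7 and C9. The saddle point between the two ends is exo, and its reacting atoms form a ring of six atoms. How high is that saddle point above the starting molecules? Does one figure answer this, or does the answer depend on the level of theory and on the surrounding medium? And where does the path end? To settle the terms, unless the sentence names something else, read every energy as electronic energy at ωB97M-V/def2-TZVP on geometries from B3LYP-D3(BJ)/def2-SVP in the gas phase and every barrier as measured from the separated molecules. Taken that way, the step has a barrier of 26.0 kcal/mol at ωB97M-V/def2-TZVP//B3LYP-D3(BJ)/def2-SVP in the gas phase, in electronic energy, above the separated molecules. The level of theory is the next setting to vary, with the geometries held fixed. One set of structures, the saddle point and the minima on both sides as optimised at B3LYP-D3(BJ)/def2-SVP, gives a barrier in electronic energy above the separated molecules in the gas phase of 19.5 kcal/mol at B3LYP-D3(BJ)/def2-SVP, 30.1 kcal/mol at B3LYP/6-31G(d), 17.7 kcal/mol at PBE0-D3(BJ)/def2-SVP and 26.0 kcal/mol at ωB97M-V/def2-TZVP. Two of these values can also be stated as shifts against the level of the geometries. With B3LYP-D3(BJ)/def2-SVP as the reference, B3LYP/6-31G(d)//B3LYP-D3(BJ)/def2-SVP gives a barrier, counted from the separated molecules, that is 10.6 kcal/mol higher, in electronic energy in the gas phase. With B3LYP-D3(BJ)/def2-SVP as the reference, PBE0-D3(BJ)/def2-SVP//B3LYP-D3(BJ)/def2-SVP gives a barrier, counted from the separated molecules, that is 1.8 kcal/mol lower, in electronic energy in the gas phase. The medium is the last setting varied. The barrier, counted from the separated molecules, rises by 1.9 kcal/mol on the way from the gas phase into a conductor-like polarizable continuum model of acetonitrile, at B3LYP-D3(BJ)/def2-SVP, in electronic energy. The barrier, counted from the separated molecules, rises by 2.3 kcal/mol on the way from the gas phase into the SMD (solvation model based on density) continuum model of acetonitrile, at B3LYP-D3(BJ)/def2-SVP, in electronic energy. For a second solvent, the barrier, counted from the separated molecules, rises by 2.0 kcal/mol on the way from the gas phase into the SMD (solvation model based on density) continuum model of toluene, at B3LYP-D3(BJ)/def2-SVP, in electronic energy. What remains is where the path ends. The step has a reaction energy of -21.1 kcal/mol at B3LYP-D3(BJ)/def2-SVP in the gas phase, in electronic energy, between the minima at the two ends of the path. The ring closure has a reaction energy of -24.4 kcal/mol at ωB97M-V/def2-TZVP//B3LYP-D3(BJ)/def2-SVP in the gas phase, in electronic energy, between the minima at the two ends of the path.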